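Both reactants carry the same four-membered ring, with one oxygen and one carbonyl carbon in it: `COC(=O)[C@H]1CC(=O)O1` and `O=C1C[C@H](c2ccncc2)O1`. As drawn, the two reactions are `COC(=O)[C@H:1]1[CH2:8][C:7](=O)[O:4]1>>COC(=O)[CH:1]=[CH2:8].O=[C:7]=[O:4]` and `O=[C:7]1[CH2:8][C@H:1](c2ccncc2)[O:4]1>>O=[C:7]=[O:4].c1cc([CH:1]=[CH2:8])ccn1`. In each, C8-C7 breaks and C1-O4 breaks, C8-C1 rises to a double bond, and O4-C7 rises to a double bond in the carbon dioxide that leaves.

One thing differs: the group on C1, methoxycarbonyl in one reaction and 4-pyridyl in the other. That group sits directly on an atom that loses a bond, C1-O4, and the same atom is one end of C8-C1. A sceptic wants three things settled before saying anything about this group. How much does the exchange move the barrier? Do C1-O4 and C8-C7 respond alike? What happens to the charge on the reacting atoms?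

Start with the height. Barriers are counted from the reactant at its lowest located minimum; unless something else is named they are given in electronic energy, in the gas phase, at ωB97M-V/def2-TZVP//B3LYP-D3(BJ)/def2-SVP. In the calculation, going from the 4-pyridyl member to the methoxycarbonyl member raises the barrier in electronic energy above the reactant at its lowest located minimum at ωB97M-V/def2-TZVP//B3LYP-D3(BJ)/def2-SVP in the gas phase by 2.8 kcal/mol, from 42.0 kcal/mol to 44.8 kcal/mol.

That number alone is silent about the saddle point, and the bonds there are what has to be known next. Bond orders are Wiberg bond orders in the IAO basis and charges are IAO charges, at B3LYP-D3(BJ)/def2-SVP. The group stands on C1, so the question begins with C1-O4: which has come further, this bond or C8-C7? At the transition state of the methoxycarbonyl member, C8-C7 is less advanced than C1-O4. And with the other group on C1? C1-O4 is further along than C8-C7 at the transition state of the 4-pyridyl member.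

How evenly do the two bonds change? The synchronicity at the transition state of the methoxycarbonyl member, 0.74, is larger than that at the transition state of the 4-pyridyl member, 0.63. Where on the path does the saddle point stand? The transition state is central in both members, and the two members are about the same in the mean share of their change in bond order that the two breaking bonds have made and the charge on C8, all at the transition state.

What of the charges? Begin at the atom that bears the group. The charge on C1 at the transition state of the 4-pyridyl member, 0.09 e, is more positive than that at the transition state of the methoxycarbonyl member, 0.05 e. Then the carbon that leaves with carbon dioxide: the charge on C7 at the transition state of the 4-pyridyl member, 0.57 e, is more negative than that at the transition state of the methoxycarbonyl member, 0.60 e. At O4, the calculation has O4 with a charge of -0.49 e at the transition state of the methoxycarbonyl member beside O4 with a charge of -0.51 e at the transition state of the 4-pyridyl member.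

Where does the step end? The reaction energy in electronic energy between the separate, relaxed molecules of the two sides at ωB97M-V/def2-TZVP//B3LYP-D3(BJ)/def2-SVP in the gas phase for the methoxycarbonyl member, -13.0 kcal/mol, is lower than that for the 4-pyridyl member, -10.2 kcal/mol.

One check remains: what do the two barriers come to with the method that produced the geometries? The barrier in electronic energy above the reactant at its lowest located minimum at B3LYP-D3(BJ)/def2-SVP in the gas phase for the methoxycarbonyl member, 39.0 kcal/mol, is higher than that for the 4-pyridyl member, 35.2 kcal/mol.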